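`Fc1ccccc1[C:2]#[N+:5][S-:7].c1cc([C:4]#[CH:3])co1>>Fc1ccccc1-[c:2]1[n:5][s:7][c:4](-c2ccoc2)[cH:3]1`

`COC(=O)C[C:2]#[N+:5][S-:7].c1cc([C:4]#[CH:3])co1>>COC(=O)C[c:2]1[n:5][s:7][c:4](-c2ccoc2)[cH:3]1`

The two reactions shown share their class: either one, taken from left to right as drawn, is a 1,3-dipolar cycloaddition of a nitrile sulfide to an alkyne.

Both reactions share the alkyne partner, a furan ring that carries an ethynyl group: C4 is bonded to the furan ring, and C3 is the terminal carbon. Both also share the chain C2, N5, S7 of a nitrile sulfide, drawn with a positive formal charge on N5 and a negative one on S7. The left-hand side of the 2-fluorophenyl member holds this alkyne and the nitrile sulfide with a 2-fluorophenyl group on C2; the left-hand side of the (methoxycarbonyl)methyl member holds the same alkyne and the nitrile sulfide with a (methoxycarbonyl)methyl group on C2. The right-hand side of each member is one molecule with no formal charges, built on a five-membered ring of C2, C3, C4, S7 and N5. C2-C3 forms and S7-C4 forms, and these two new bonds close the ring. The triple bonds drawn for C2-N5 and C3-C4 are gone, and each pair of atoms remains joined in the ring. The one group that is changed stands directly on C2, an atom whose bonds change, on both sides of each reaction. In the 2-fluorophenyl member it is a benzene ring bonded to C2 through one ring carbon, with fluorine on the neighbouring ring carbon. In the (methoxycarbonyl)methyl member it is a methylene carbon bonded to C2 and bearing the methyl ester group.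

Neither the level nor the medium changes: each number is a reaction energy at B3LYP-D3(BJ)/def2-SVP in the gas phase; the same structures, optimised at B3LYP-D3(BJ)/def2-SVP, are used for both kinds of energy, and the harmonic frequencies come from that level; lower means further towards the negative; at 1.0 kcal/mol or less apart, two reaction energies are too close to call; either member's reaction energy is a difference between the separate, relaxed molecules of the two sides: right-hand side less left-hand side; in the zero-point-corrected energy each molecule's electronic energy is raised by the zero-point energy of its harmonic vibrations. In electronic energy the 2-fluorophenyl member shows a reaction energy of -81.5 kcal/mol, the (methoxycarbonyl)methyl member one of -84.1 kcal/mol, so that the (methoxycarbonyl)methyl member lies 2.6 kcal/mol lower. In the zero-point-corrected energy, -77.5 kcal/mol is computed as the reaction energy of the 2-fluorophenyl member, -79.8 kcal/mol as that of the (methoxycarbonyl)methyl member; the two differ by 2.3 kcal/mol, with the (methoxycarbonyl)methyl member the lower. Run the (methoxycarbonyl)methyl member's reaction forwards and the 2-fluorophenyl member's backwards, on paper: the energy of that exchange is the (methoxycarbonyl)methyl member's reaction energy less the 2-fluorophenyl member's. On going from electronic energy to the zero-point-corrected energy the reaction energy of the 2-fluorophenyl member shifts by +4.0 kcal/mol, the one of the (methoxycarbonyl)methyl member by +4.3 kcal/mol; the difference was -2.6 kcal/mol and becomes -2.3 kcal/mol: a change of 0.3 kcal/mol. In this class, where 363 pairs of 281 reactions are counted, a pair's difference changes by a median of 0.1 kcal/mol, against 4.0 kcal/mol for a reaction energy alone, both as sizes; in eight pairs out of ten the change is 0.3 kcal/mol or less; a lower member is named in electronic energy in 186 pairs; in the zero-point-corrected energy that member stays lower in 178, gives way in none, and the call is too close in 8; this pair is part of that count. In the case of one more pair from this class, the difference in electronic energy serves as the estimate in the zero-point-corrected energy, to within 0.3 kcal/mol eight times out of ten; the ranking is kept in 178 of 186 ranked pairs; for a single reaction energy the median shift is 4.0 kcal/mol, two times the difference's 0.1 kcal/mol or more; what is measured is the change of the kind of energy, not the error of the harmonic treatment. The rule, applied to this pair, misses by 0.3 kcal/mol, within the 0.3 kcal/mol allowed; the (methoxycarbonyl)methyl member stays the lower member, in electronic energy and in the zero-point-corrected energy.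

How often such an estimate holds was counted on some computed cases of the class; for further cases it may hold less often.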